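In `COC(=O)c1ccc([CH2:9][CH2:8][S@:3](C)=[O:7])cc1>>COC(=O)c1ccc([CH:9]=[CH2:8])cc1.C[S:3][OH:7]` the groups on and next to the reacting atoms can be read straight off the left-hand side. The step drawn here, read from left to right, is a sulfoxide syn elimination. The starting material, `COC(=O)c1ccc([CH2:9][CH2:8][S@:3](C)=[O:7])cc1`, is a benzene ring with two groups para to each other: a methyl ester on one ring carbon and a two-carbon chain on the other. C9 is the chain carbon joined to the ring; besides the ring and C8 it bears H9 and one further hydrogen. C8 is a methylene carbon with two hydrogens, and its remaining bond goes to S3. S3 is the sulfur of the sulfoxide: it bears C8, a methyl group and O7, with a double bond drawn to O7, and the drawing gives it a defined configuration. The sulfoxide group therefore stands on C8, and the ring with its ester stands on C9. Read along the chain, the reacting atoms run H9, C9, C8, S3, O7. The ring, the ester group and the methyl group on S3 are drawn the same on both sides. Two bonds break in this step: H9-C9 and C8-S3. One bond forms: H9-O7. C9-C8, a single bond on the left, rises to a double bond, and S3-O7 drops from a double to a single bond. One molecule gives two on the right. One is `[CH2:8]=[CH:9]c1ccc(C(=O)OC)cc1`, which carries a vinyl group on the ring, with C9 bearing one hydrogen and C8 two. The other is `C[S:3][OH:7]`, methanesulfenic acid, in which S3 bears the methyl group and O7, and O7 bears the former H9. B3LYP-D3(BJ)/def2-SVP, gas phase, for energies, geometries and harmonic frequencies alike; in this class one molecule passes through the saddle point, and both barriers count from the reactant at its lowest located minimum. Vibrations keep half a quantum each even at absolute zero: the zero-point energy; its change on the way to the saddle point goes into the barrier. This reaction's barrier: 22.8 kcal/mol in electronic energy, 18.8 kcal/mol with zero-point energy; the correction is -4.0 kcal/mol. 66 reactions counted for the class: a median correction of -4.0 kcal/mol, four in five between -4.3 kcal/mol and -3.6 kcal/mol. A margin of 0.4 kcal/mol around the electronic barrier less 4.0 kcal/mol took in at least four in five of these reactions: keep it for a further reaction. Here: 22.8 kcal/mol less 4.0 kcal/mol leaves 18.8 kcal/mol, against 18.8 kcal/mol computed: 0.0 kcal/mol apart, inside the margin. With the geometries unchanged, a better level, ωB97M-V/def2-TZVP, gives this step an electronic barrier of 33.8 kcal/mol.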